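Start with the drawing, `C/[CH:3]=[N+:4](/C)[O-:6].C[C:7]#[C:1]C1CCC1>>C[C@H:3]1[N:4](C)[O:6][C:1](C2CCC2)=[C:7]1C`, and look at what sits on the reacting atoms. The step drawn here, read from left to right, is a 1,3-dipolar cycloaddition of a nitrone to an alkyne. In the nitrone, C3 carries a methyl group and one hydrogen and is doubly bonded to N4. N4 carries a methyl group of its own and the formal positive charge, and O6 carries the formal negative charge. What about the alkyne? Its triple bond C7-C1 has a methyl group on C7 and a cyclobutyl group on C1. Which end of the nitrone meets which alkyne carbon? As drawn, C3 bonds to C7, the carbon with the methyl group, and O6 bonds to C1, the carbon with the cyclobutyl group. You can see two bonds form, C3-C7 and O6-C1. What else changes in the drawing? C3-N4 drops to a single bond, and C7-C1 is a double bond in the product. You now have a neutral five-membered ring in which N4 and O6 are neighbours. C3, now bonded to four different groups, is drawn with a defined configuration.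

All barriers rest on electronic energies from B3LYP-D3(BJ)/def2-SVP; the structures are the gas-phase ones throughout, and a solvent model is laid on them in single-point calculations; a barrier is counted from the separated molecules. This step's barrier stands at 10.9 kcal/mol in the gas phase and at 15.0 kcal/mol in a conductor-like polarizable continuum model of acetonitrile, a shift of +4.1 kcal/mol with the change of medium. Taking the 473 counted steps of the class together, eight of ten shifts lie from +2.3 kcal/mol to +5.1 kcal/mol, around a median of +3.8 kcal/mol; this step, itself counted, lies within that span. With a further step of the class in view, add 3.8 kcal/mol to its barrier in the gas phase to estimate the one in the conductor-like model of acetonitrile; that estimate has a margin of 1.5 kcal/mol, the span's greatest distance from the median; the margin is as wide as the shift scatters in the class and says nothing of a model's accuracy. With this step's own numbers the rule reads 10.9 kcal/mol plus 3.8 kcal/mol, or 14.7 kcal/mol, while the conductor-like model of acetonitrile gives 15.0 kcal/mol, and that leaves 0.3 kcal/mol, inside the margin; had nothing been added, 4.1 kcal/mol would lie between the two.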